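The azide `CC[N:2]=[N+:4]=[N-:7]` has an ethyl group on N2, while N4 and the terminal N7 carry no substituent. The alkene `COC(=O)O[CH:3]=[C:1](C)C` has a hydrogen and the oxygen of a carbonate group on C3, and two methyl groups on C1. Joining the two azide ends to the two alkene carbons closes a five-membered ring, and two bonds form. The ends can pair in two ways. One pairing joins N2 to C3 and N7 to C1, as drawn in `CC[N:2]=[N+:4]=[N-:7].COC(=O)O[CH:3]=[C:1](C)C>>CC[N:2]1[N:4]=[N:7][C:1](C)(C)[C@H:3]1OC(=O)OC`, and gives `CC[N:2]1[N:4]=[N:7][C:1](C)(C)[C@H:3]1OC(=O)OC`; this is the methyl-bearing carbon at terminal nitrogen path. The other pairing joins N2 to C1 and N7 to C3, as drawn in `CC[N:2]=[N+:4]=[N-:7].COC(=O)O[CH:3]=[C:1](C)C>>CC[N:2]1[N:4]=[N:7][C@H:3](OC(=O)OC)[C:1]1(C)C`, and gives `CC[N:2]1[N:4]=[N:7][C@H:3](OC(=O)OC)[C:1]1(C)C`; this is the methyl-bearing carbon at substituted nitrogen path. In both products C1-C3 drops to a single bond, and so does N2-N4.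

From the structures alone, one would expect the alkene to supply electron density to the azide. The forecaster reasoned that the filled alkene orbital would have its larger lobe on C1, and that the empty azide orbital would be weighted toward N7. The best overlap should then join C1 to N7 and C3 to N2. Pairing C1 with N2 should force the two methyl groups against the ethyl group, while pairing C1 with the bare N7 should leave the ethyl group beside the hydrogen on C3. The forecaster expected that the orbital and methyl-group arguments would reinforce each other. The forecaster expected that the methyl-bearing carbon at terminal nitrogen path would have the lower barrier, and it guessed a value for the gap between the two barriers.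

The setting, unless another is named: electronic energy, ωB97M-V/def2-TZVP//B3LYP-D3(BJ)/def2-SVP, the gas phase, with a barrier measured from the separated molecules. As to the order of the two barriers, the blind forecast that the methyl-bearing carbon at terminal nitrogen path would have the lower barrier holds: the barrier in electronic energy above the separated molecules at ωB97M-V/def2-TZVP//B3LYP-D3(BJ)/def2-SVP in the gas phase on the methyl-bearing carbon at substituted nitrogen path, 22.2 kcal/mol, is higher than that on the methyl-bearing carbon at terminal nitrogen path, 20.2 kcal/mol. The blind forecast of 4.0 kcal/mol for the gap by which the methyl-bearing carbon at terminal nitrogen path would lie below the other, both barriers taken in electronic energy above the separated molecules at ωB97M-V/def2-TZVP//B3LYP-D3(BJ)/def2-SVP in the gas phase, came out 2.0 kcal/mol too large, which counts as a hit.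

The saddle points come next, and at each of them the reacting atoms form a ring of five atoms. The charges are IAO charges and the bond orders are of Wiberg's kind, in the IAO basis, at B3LYP-D3(BJ)/def2-SVP. Among the optimised saddle points, N7-C1 at the transition state of the methyl-bearing carbon at terminal nitrogen path, 2.11 Å, is shorter than N2-C3, 2.17 Å. In the rival structure, N2-C1 at the transition state of the methyl-bearing carbon at substituted nitrogen path, 2.18 Å, is longer than N7-C3, 2.11 Å. In the calculation, the transition state is early in both paths. Turning to the atoms of the azide, the two paths are about the same in the charge on N2 and the charge on N7, all at the transition state. The two alkene carbons remain to be compared. The path with C3 at N2 has 0.07 e on C3 at the transition state of the methyl-bearing carbon at terminal nitrogen path and 0.01 e on C1. The path with C1 at N2 has 0.06 e on C1 at the transition state of the methyl-bearing carbon at substituted nitrogen path and 0.02 e on C3.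

Taking the barriers side by side, the barrier in electronic energy above the separated molecules at ωB97M-V/def2-TZVP//B3LYP-D3(BJ)/def2-SVP in the gas phase of the methyl-bearing carbon at terminal nitrogen path lies 2.0 kcal/mol below that of the methyl-bearing carbon at substituted nitrogen path. The methyl-bearing carbon at terminal nitrogen path is favoured over the methyl-bearing carbon at substituted nitrogen path, of the paths computed. Beyond the saddle points lie the two ring products, where the reaction energy in electronic energy between the separate, relaxed molecules of the two sides at ωB97M-V/def2-TZVP//B3LYP-D3(BJ)/def2-SVP in the gas phase on the methyl-bearing carbon at substituted nitrogen path, -31.2 kcal/mol, is higher than that on the methyl-bearing carbon at terminal nitrogen path, -36.6 kcal/mol. Taken at the level of the geometries, the barrier in electronic energy above the separated molecules at B3LYP-D3(BJ)/def2-SVP in the gas phase on the methyl-bearing carbon at substituted nitrogen path, 15.9 kcal/mol, is higher than that on the methyl-bearing carbon at terminal nitrogen path, 13.1 kcal/mol.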